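`C[C:1]#[N+:8][S-:5].C1C[C:3](=[O:9])C1>>C[C:1]1=[N:8][S:5][C:3]2(CCC2)[O:9]1`

`FC(F)(F)[C:1]#[N+:8][S-:5].C1C[C:3](=[O:9])C1>>FC(F)(F)[C:1]1=[N:8][S:5][C:3]2(CCC2)[O:9]1`

Taken from left to right as drawn, each of the two reactions is a 1,3-dipolar cycloaddition of a nitrile sulfide to a carbonyl group.

Both the methyl member and the trifluoromethyl member take the same ketone, cyclobutanone, as one of the two molecules on the left-hand side: a four-membered carbon ring that carries one carbonyl group. In each member that ketone meets a nitrile sulfide, and the right-hand side is a single molecule, a spiro compound in which a new five-membered ring shares one carbon atom with the four-membered ring. The atoms of the new ring, in sequence, are C1, N8, S5, C3 and O9. In the nitrile sulfide, C1 is triply bonded to N8, which carries a positive formal charge, and N8 is bonded to S5, which carries a negative one. Two bonds form, alike in both members: C1-O9 and S5-C3. As drawn, no bond breaks: O9-C3 drops to a single bond, C1-N8 is double on the right-hand side, and the formal charges on N8 and S5 are gone. The one group that is changed is the substituent on C1: a methyl group in the methyl member, a trifluoromethyl group in the trifluoromethyl member. On the left-hand side it sits on the nitrile carbon C1, on the right-hand side on C1 of the new ring, directly on an atom whose bonds change in each case.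

Both reaction energies are defined alike: the difference between the separate, relaxed molecules of the two sides, with the left-hand side subtracted; neither kind of energy has structures of its own: structures and harmonic frequencies are those of B3LYP-D3(BJ)/def2-SVP; neither the level nor the medium changes: each number is a reaction energy at B3LYP-D3(BJ)/def2-SVP in the gas phase; which member has the lower, that is the more negative, reaction energy is said only for differences above 1.0 kcal/mol; each free energy is that of ideal gases at 1 atm and 298.15 K; both reactions join two molecules into one; the entropy lost with the free motion of two molecules enters only the free energy, with a plus sign.

The reaction energies in electronic energy are -30.8 kcal/mol (the methyl member) and -36.2 kcal/mol (the trifluoromethyl member); the difference comes to 5.4 kcal/mol, and the lower value belongs to the trifluoromethyl member.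

Taken in free energy, the reaction energy is -13.7 kcal/mol in the methyl member's case and -18.1 kcal/mol in the trifluoromethyl member's; the difference comes to 4.4 kcal/mol, and the lower value belongs to the trifluoromethyl member.

Run the trifluoromethyl member's reaction forwards and the methyl member's backwards, on paper: the energy of that exchange is the trifluoromethyl member's reaction energy less the methyl member's.

From electronic energy to free energy, +17.1 kcal/mol is the shift of the methyl member's reaction energy and +18.1 kcal/mol that of the trifluoromethyl member's; the difference between the two changes by 1.0 kcal/mol, from -5.4 kcal/mol to -4.4 kcal/mol.

For 38 counted pairs from 36 reactions of the class, one reaction energy shifts by 16.7 kcal/mol and a pair's difference by 0.9 kcal/mol (median sizes); in eight pairs out of ten the difference changes by 1.1 kcal/mol at most; 31 pairs can be ranked in electronic energy, and in free energy the ranking is unchanged in 30, reversed in none and lost, as too close, in 1; this pair is one of the pairs counted for the class.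

In the case of one more pair from this class, the difference in electronic energy serves as the estimate in free energy, to within 1.1 kcal/mol eight times out of ten; the ranking is kept in 30 of 31 ranked pairs; one reaction energy alone shifts by 16.7 kcal/mol in the median, at least double the 0.9 kcal/mol of a difference; the 1.1 kcal/mol reflects how the differences scatter, not how accurate the harmonic treatment is.

This pair's own difference changes by 1.0 kcal/mol between the two settings, within the rule's 1.1 kcal/mol; in electronic energy as in free energy, the lower reaction energy belongs to the trifluoromethyl member.

How often such an estimate holds was counted on some computed cases of the class; for further cases it may hold less often.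

With the geometries unchanged, a better level, ωB97M-V/def2-TZVP, gives electronic reaction energies of -37.8 kcal/mol for the methyl member and -45.4 kcal/mol for the trifluoromethyl member.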